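I start from the drawing: `CC[C:5](CC)=[O+:3][O-:9]>>CC[C:5]1(CC)[O:3][O:9]1`. The forecaster thought of a ring closure within a single molecule, with O9 swinging back onto C5. The step drawn here, read from left to right, is a closure of a carbonyl oxide to a dioxirane.

I read the structures and commit to what they show. C5 carries two ethyl groups. C5 is double-bonded to O3. O3 carries the formal plus charge and O9 the formal minus charge. The right side shows no formal charges, and the product has a three-membered ring. C5-O9 forms. C5-O3 drops to a single bond. That much is drawn, and I keep it.

Now the forecaster's reasoning, one step at a time. The forecaster reasoned that the electronic reorganisation would cost the energy, more than the geometry. It argued that the ethyl groups would stabilise the positive end of the open reactant. It expected a lowered starting point and therefore a somewhat raised barrier. It assumed that the ethyl groups would leave the approach of O9 free. From all this the forecaster guessed a figure for the barrier.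

Next, the geometry. The forecaster pictured O9 coming in by a simple bending of the angle at O3. It reasoned that the transition state should come once that angle had closed enough for new overlap to become appreciable. It guessed a length for C5-O9 at that point. It judged that the electronic reorganisation should be partly done there. The forecaster concluded that the transition state would be central.

Now I turn to the calculation and take one thing at a time. Unless something else is named, an energy here is an electronic energy at ωB97M-V/def2-TZVP on geometries from B3LYP-D3(BJ)/def2-SVP in the gas phase, and a barrier is counted from the minimum at the reactant end of the path. I want the saddle point pinned down. The optimised structure has a single imaginary frequency of 446i cm-1. The path has a single stage.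

How high is the climb? The calculation gives a 20.8 kcal/mol barrier in electronic energy above the minimum at the reactant end of the path at ωB97M-V/def2-TZVP//B3LYP-D3(BJ)/def2-SVP in the gas phase. The blind forecast of 20.0 kcal/mol for the barrier in electronic energy above the minimum at the reactant end of the path at ωB97M-V/def2-TZVP//B3LYP-D3(BJ)/def2-SVP in the gas phase lies 0.8 kcal/mol under the calculated value and counts as a hit.

What does the whole step deliver? I note a reaction energy of -24.1 kcal/mol in electronic energy between the minima at the two ends of the path at ωB97M-V/def2-TZVP//B3LYP-D3(BJ)/def2-SVP in the gas phase.

Now the new bond. The closed ring has C5-O9 measuring 1.40 Å at the product end of the path. Going back along the path, I find C5-O9 measuring 2.03 Å at the transition state. The forecast of 1.95 Å for C5-O9 is 0.08 Å shorter than the calculated value and counts as a hit.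

Now the electrons, and I need a measure for them. By bond order is meant the Wiberg bond order in the IAO basis, by charge the IAO charge, at B3LYP-D3(BJ)/def2-SVP. I set C5 with a charge of 0.30 e at the reactant end of the path beside C5 with a charge of 0.43 e at the transition state. On the terminal oxygen I read O9 with a charge of -0.47 e at the reactant end of the path and O9 with a charge of -0.45 e at the transition state.

Where does the saddle point sit along the path? The bond orders speak here. The structure carries a C5-O9 bond order of 0.36 and a C5-O3 bond order of 1.34. C5-O9 has made 9% of its change in bond order. The blind forecast that the transition state would be central does not hold: this is an early transition state.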